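`Br[C:9]#[N+:3][O-:7].CC[C:5](C(C)(C)C)=[S:8]`

The ring of atoms in which the bonds change has five members at the saddle point: C9, N3, O7, C5 and S8, taken in that order around it. These atoms come from two molecules, and the step is drawn as `Br[C:9]#[N+:3][O-:7].CC[C:5](C(C)(C)C)=[S:8]>>CC[C@@:5]1(C(C)(C)C)[O:7][N:3]=[C:9](Br)[S:8]1`. The step drawn here, read from left to right, is a 1,3-dipolar cycloaddition of a nitrile oxide to a thiocarbonyl group.

The left-hand partner, `[O-:7][N+:3]#[C:9]Br`, is a nitrile oxide and contributes three of the reacting atoms as an unbroken chain: C9, N3 and O7. As drawn, C9 is triply bonded to N3, N3 carries a formal positive charge, O7 carries a formal negative charge, and the one substituent on the chain is the bromine atom on C9. The right-hand partner, `CC[C:5](=[S:8])C(C)(C)C`, is a thioketone and contributes the other two, C5 and S8, joined by the double bond of the thiocarbonyl group. S8 is terminal and bears nothing further. C5 bears two alkyl groups: an ethyl group, attached through its methylene carbon, and a tert-butyl group, attached through its quaternary carbon.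

Two bonds form, and each joins an end of the chain to an atom of the thiocarbonyl group: C9-S8 closes one side of the ring and O7-C5 closes the other. The drawing pairs the ends in this way: sulfur goes to the carbon that bears bromine, and oxygen goes to the carbon that bears the two alkyl groups. In the same step C9-N3 drops to a double bond and S8-C5 drops to a single bond. O7-N3 is drawn single on both sides of the arrow, and the formal charges on N3 and O7 are absent from the product. No bond between the reacting atoms breaks as drawn.

The product, `CC[C@@:5]1(C(C)(C)C)[O:7][N:3]=[C:9](Br)[S:8]1`, is a neutral ring of five atoms: one oxygen, one nitrogen, one sulfur and two carbons. The bromine atom stays on C9, which is now bonded to N3 and S8. C5 now has four different neighbours, namely O7, S8, the methylene carbon of the ethyl group and the quaternary carbon of the tert-butyl group, and it is drawn with one configuration.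

Energies are electronic, at B3LYP-D3(BJ)/def2-SVP in the gas phase, counted from the complex of the two partners; how far a bond has come means the share made of its change in Wiberg bond order between the path's two ends. The barrier comes to 5.8 kcal/mol, the reaction energy to -39.6 kcal/mol. The saddle point has C9-S8 at 2.50 Å (bond order 0.23) and O7-C5 at 2.47 Å (bond order 0.16). On the mean the two forming bonds have come 20% of their way at the saddle point; the 64 steps of its class computed alike show a median of 23%, eight of ten between 18% and 24%: this step lies inside that span. Of these steps the half with a reaction energy of -35.4 kcal/mol or under has its saddle points at a median of 20%, the other half at 24%: in this class the bonds have come less far at the saddle points of the more downhill steps; this step is of the more downhill half. Three classes, computed alike and ordered by their median reaction energies, each with that median and, behind it, the median of how far the bonds have come at its saddle points: this step's own class, 64 steps: -35.4 kcal/mol, 23%; 45 steps of the kind a gas-phase addition of the O-H bond of a single water or alcohol molecule across a carbonyl oxide: -31.3 kcal/mol, 27%; 386 steps of the kind a cheletropic loss of carbon monoxide from a cyclic ketone to a diene: +28.9 kcal/mol, 58%. Within 5 points of the median of this step's class: there lie eight of ten or more of its steps, and so much a next step of the class has to allow for; less far the more downhill that next step is. For steps of this kind the more reliable ωB97M-V/def2-TZVP puts the reaction energy about 10 kcal/mol lower than B3LYP-D3(BJ)/def2-SVP does, which would make it about -50 kcal/mol for this step. At ωB97M-V/def2-TZVP the median reaction energy for this step's class would be about -45 kcal/mol in place of -35.4 kcal/mol.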